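What did the forecaster have in front of it? I list it. Two drawn reactants, `O[O:5][CH2:2]O` and `C[C:3](C)=[CH2:7]`. One drawn product, `C[C:3](C)([O:5]O)[CH2:7][CH2:2]O`. The bonds that change. The method and the medium. What it lacked: every number of the calculation.

I read the structures myself. In the reactant C2 is a methylene carbon. It bears a hydroxyl group and it is bonded to O5. O5 carries the other peroxide oxygen, which bears a hydrogen. In the alkene C3 bears two methyl groups and C7 is the methylene end. In the product C2 sits on C7 and O5 sits on C3. So C2-O5 breaks. C2-C7 forms. O5-C3 forms. C3-C7 drops to a single bond. The four reacting atoms make a ring of four at the saddle point.

Now the forecaster's reasoning. The forecaster reasoned that a four-centre addition of a single bond across an alkene should be costly, because the orbitals were thought to overlap poorly in so small a ring. It expected the substituents to soften that cost. The forecaster pictured the hydroxyl group feeding electron density to C2 as C2-O5 stretched. It thought that the departing O5 could take up negative charge with the help of its neighbouring oxygen. The forecaster argued that positive charge on the alkene would collect at C3, the carbon with the two methyl groups. The forecaster pictured a strongly polarised saddle point. It expected C2 to be bonded to C7 there, with C2-O5 stretched and O5-C3 still long. The forecaster reasoned that the medium would offer no support for separated charge, so it expected the softening to stay limited. The forecaster judged that the product should be the more strongly bound side, so it expected a central transition state.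

I turn to the calculation. Geometry comes before energy. The saddle point shows C2-C7 at 2.49 Å and O5-C3 at 1.60 Å and C2-O5 at 1.98 Å at the transition state. On the two bonds at O5: C2-O5 at the transition state, 1.98 Å, is longer than O5-C3, 1.60 Å.

Next I ask how much bonding stands behind those distances. A convention is due here: bond orders are Wiberg bond orders in the IAO basis and charges are IAO charges, at B3LYP-D3(BJ)/def2-SVP on the data set's geometries. The calculation gives a bond order of 0.37 for C2-C7 at the transition state and a bond order of 0.68 for O5-C3. It also gives a bond order of 0.37 for C2-O5 and a bond order of 1.20 for C3-C7. On the two new bonds: at the transition state, O5-C3 is further along than C2-C7. In shares of change: C2-C7 stands at 37% of its change in bond order at the transition state, and O5-C3 stands at 74% of its change in bond order. The forecast that C2 would be bonded to C7 while O5-C3 was still long does not hold. For the breaking bond, C2-O5 stands at 62% of its change in bond order. Over the three bonds, the three forming and breaking bonds have made 57% of their change in bond order on average.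

Where does the charge sit? The calculation puts 0.06 e on C2 and -0.26 e on O5. On the alkene carbons it puts 0.22 e on C3 and -0.41 e on C7.

Now the energies. A convention again: energies are given in electronic energy at B3LYP-D3/TZVP in the gas phase, unless something else is named, and a barrier is counted from the separate reactants, each as the data set optimised it on its own. The RGD1 data set reports no path followed from this saddle point at a DFT level; it assigned the saddle point to this reaction with a trained classifier; the energies, at B3LYP-D3/TZVP, are the set's own, and the bond orders and charges are ours, at B3LYP-D3(BJ)/def2-SVP on the set's geometries. The calculation gives a barrier of 64.7 kcal/mol in electronic energy at B3LYP-D3/TZVP in the gas phase (above the separate reactants, each as the data set optimised it on its own). For the two sides it gives a reaction energy of -20.8 kcal/mol in electronic energy at B3LYP-D3/TZVP in the gas phase (between the molecules of the two sides, each as the data set optimised it on its own). For the back reaction it gives a reverse barrier in electronic energy at B3LYP-D3/TZVP in the gas phase (above the product as the data set optimised it on its own) that comes to 85.5 kcal/mol.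

The verdicts, one item each. On the barrier: the blind forecast of 40.0 kcal/mol for the barrier in electronic energy at B3LYP-D3/TZVP in the gas phase (above the separate reactants, each as the data set optimised it on its own) was 24.7 kcal/mol too low. On the place of the transition state: the blind forecast that the transition state would be central holds: the transition state is central. On the breaking bond: the blind forecast of 2.05 Å for C2-O5 at the transition state was 0.07 Å too long, which counts as a hit. On the new bond at O5: the forecast of 2.25 Å for O5-C3 was 0.65 Å too long. A second calculation, at the more reliable ωB97M-V/def2-TZVP//B3LYP-D3(BJ)/def2-SVP and with each molecule at its lowest located minimum, gives this step a forward barrier of 74.1 kcal/mol.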